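`Br[C@@H:6]1[CH2:7][CH:8]=[N:5]1`

A bromine atom and a hydrogen sit on C6, and bromine is the one substituent in the molecule: C7 bears two hydrogens, C8 bears one, and N5 bears none. The reactant, `Br[C@@H]1CC=N1`, is a ring of four atoms, three carbons and one nitrogen, and its one double bond joins a ring carbon to the ring nitrogen. With labels it reads `Br[C@@H:6]1[CH2:7][CH:8]=[N:5]1`. Going round the ring from the carbon that holds the bromine, C6 is joined to N5 and to C7, C7 is joined to C8, and C8 closes the ring through its double bond to N5. C6 is the one stereocentre of the molecule, and C7 is a methylene group standing between C6 and C8. The reaction as a whole is written `Br[C@@H:6]1[CH2:7][CH:8]=[N:5]1>>Br/[CH:6]=[N:5]\[CH:8]=[CH2:7]`. The ring opens in this one step: C7-C6 breaks, C7-C8 rises to a double bond, N5-C6 rises to a double bond, and C8-N5 drops to a single bond. The carbon-bromine bond stays in place. The product, `[CH2:7]=[CH:8]/[N:5]=[CH:6]\Br`, is an open chain of the same four ring atoms, in the sequence C6, N5, C8, C7, with the nitrogen inside the chain and a double bond at each end of the chain. The bromine ends up on C6, which keeps its hydrogen and now forms one end of the chain. C7 forms the other end as a methylene group, and C8 keeps its one hydrogen between N5 and C7. The stereocentre at C6 is gone from the product. In its place, the new carbon-nitrogen double bond is drawn in the (Z) form, with the bromine and C8 on the same side of it. A card of this reaction's class is counted over 44 reactions that we have computed ourselves, each with a path that joins its two ends; each is, as drawn, a four-electron ring opening of a 1-azetine; all of them are computed here along the path that forms the new carbon-nitrogen double bond in the (Z) form, and start from a 1-azetine with a group at position 4, the saturated carbon on nitrogen. At ωB97M-V/def2-TZVP//B3LYP-D3(BJ)/def2-SVP in the gas phase, all energies are electronic; a barrier counts from the minimum at the reactant end of the path. The card's median barrier is 39.2 kcal/mol, and eight of ten of its barriers lie between 35.7 kcal/mol and 42.9 kcal/mol. How far such an estimate carries, the members show: left out in turn and given the median of the others, they are missed by 1.9 kcal/mol on the mean; for 68% of them the estimate lies within two kcal/mol. For this reaction the estimate, the median of the other members, is 39.2 kcal/mol. The calculation gives a barrier of 44.8 kcal/mol. Against the card's middle eight tenths this barrier lies over the span's upper end. The estimate missed by 5.6 kcal/mol, too low; that is larger than the card's mean error of 1.9 kcal/mol. At the saddle point, C7-C6 measures 2.13 Å to 2.17 Å in eight of ten of the card's reactions, 2.16 Å by the card's estimate and 2.14 Å in the calculation. Judged by how far the bond changes have come, the transition state is central.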